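The forecaster pictured, on first seeing `C[CH:1](O)[C:2](C)(N)[O:7]N` beside `C[C:1](O)([O:7]N)[CH:2](C)N`, an exchange of two groups across one carbon-carbon bond. As drawn, H1 leaves C1 for C2, and O7, which carries an amino group, leaves C2 for C1. C1 bears a methyl and a hydroxyl group, C2 a methyl and an amino group. The bonds C1-H1 and C2-O7 break, and C2-H1 and C1-O7 form. The reacting atoms make a ring of four atoms at the transition state.

How would such an exchange run? The forecaster reasoned that both migrations would happen at once, with the hydrogen bridging the two carbons and the oxygen bridging them as well. It reasoned that splitting the molecule into ions or radicals would cost more than the joint path. The forecaster judged the joint path itself costly, since the oxygen would have to bind partly to both carbons while the hydrogen would be shared between them.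

What would the substituents do to the climb? The forecaster thought that they would change it only a little. It reasoned that both carbons could carry some positive character, that the amino group on C2 would ease the departure of the oxygen, and that the hydroxyl group on C1 would help to receive it. The weak bond from the oxygen to its nitrogen was thought to make the oxygen a willing bridge. From these thoughts the forecaster concluded its value for the barrier.

Where on the path would the saddle point lie? The forecaster argued that the two ends would be close in energy, since each holds one carbon with two heteroatoms and one carbon with a single heteroatom. The transition state should therefore be central. In such an even geometry the hydrogen was expected to be shared almost equally between the carbons, and the oxygen bridge was expected to be the more stretched of the two.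

Now to the optimised structures, beginning with the hydrogen. The path starts with C1-H1 at 1.11 Å at the reactant end of the path. The saddle point has C1-H1 at 1.58 Å at the transition state and C2-H1 at 1.49 Å. The forecast of 1.35 Å for C2-H1 came out 0.14 Å too short, which counts as a hit. The migration ends with C2-H1 at 1.10 Å at the product end of the path.

The oxygen is the next question. Its old bond begins as C2-O7 at 1.45 Å at the reactant end of the path. At the top of the path the calculation finds C2-O7 at 2.40 Å at the transition state and C1-O7 at 2.45 Å. On this length of the new bond, the forecast of 1.95 Å for C1-O7 came out 0.50 Å too short. When the exchange is over the structure shows C1-O7 at 1.43 Å at the product end of the path.

How much bonding do these distances still hold? A word on definitions comes in here: the bond orders are of Wiberg's kind, in the IAO basis and the charges are IAO charges, at B3LYP-D3(BJ)/def2-SVP. For the two breaking bonds, the bond order of C2-O7 at the transition state, 0.10, is smaller than that of C1-H1, 0.32. For the two forming bonds, the bond order of C1-O7 at the transition state, 0.07, is smaller than that of C2-H1, 0.40.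

Where does the charge go meanwhile? The oxygen starts with -0.36 e on O7 at the reactant end of the path and carries -0.71 e on O7 at the transition state. Its destination begins with 0.10 e on C1 at the reactant end of the path and reaches 0.37 e on C1 at the transition state.

How far has each bond come at the saddle point? On the oxygen side, C2-O7 has made 92% of its change in bond order, whereas C1-O7 has made 5% of its change in bond order. On the hydrogen side, C1-H1 has made 66% of its change in bond order, and C2-H1 has made 42% of its change in bond order. On average the four forming and breaking bonds stand at 51% of their change in bond order. As to the place of the saddle point, the blind forecast that the transition state would be central holds: the saddle point is central.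

What remains is the height of the climb. The convention for the energies is this: barriers are counted from the minimum at the reactant end of the path; unless something else is named they are given in electronic energy, in the gas phase, at ωB97M-V/def2-TZVP//B3LYP-D3(BJ)/def2-SVP. The two ends are separated by a -5.2 kcal/mol reaction energy in electronic energy between the minima at the two ends of the path at ωB97M-V/def2-TZVP//B3LYP-D3(BJ)/def2-SVP in the gas phase. At this level the exchange runs further downhill than the forecast of ends close in energy suggested. On the geometry's own functional the molecule faces a barrier in electronic energy above the minimum at the reactant end of the path at B3LYP-D3(BJ)/def2-SVP in the gas phase that comes to 74.9 kcal/mol. A second functional yields a barrier in electronic energy above the minimum at the reactant end of the path at M06-2X/def2-TZVP//B3LYP-D3(BJ)/def2-SVP in the gas phase that comes to 83.4 kcal/mol. The third result is a barrier in electronic energy above the minimum at the reactant end of the path at ωB97M-V/def2-TZVP//B3LYP-D3(BJ)/def2-SVP in the gas phase that comes to 81.7 kcal/mol. The blind forecast of 58.0 kcal/mol for the barrier in electronic energy above the minimum at the reactant end of the path at ωB97M-V/def2-TZVP//B3LYP-D3(BJ)/def2-SVP in the gas phase came out 23.7 kcal/mol too low.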